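Which groups sit at the reacting atoms of `C[C:3](/[CH:1]=[N:6]/c1ccc([N+](=O)[O-])cc1)=[N+:7]=[N-:9]>>C[c:3]1[cH:1][n:6](-c2ccc([N+](=O)[O-])cc2)[n:9][n:7]1`? The step drawn here, read from left to right, is a ring closure of an alpha-diazoimine to a 1,2,3-triazole. C3 carries a methyl group and the diazo group, whose inner nitrogen is N7 and whose end nitrogen is N9. C1, joined to C3, carries one hydrogen and is double-bonded to N6. N6 is the imine nitrogen, and it bears a para-nitrophenyl group.

What is the molecule on each side? The left side is one open-chain molecule, and its only ring is the benzene ring of the aryl group. Its diazo nitrogens hold formal charges, plus on N7 and minus on N9. The right side is also one molecule, a triazole: a five-membered ring of three nitrogens and two carbons. The ring runs from C1 to N6, N9, N7 and C3, and C3 is bonded back to C1. N7 and N9 hold no formal charge on this side.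

Which bonds are new, and which are gone? N6-N9 forms, and this new bond joins the imine nitrogen to the end nitrogen of the diazo group. No bond is gone from the drawing. With the ring drawn in localised bonds, C1-C3 rises to a double bond, and N6-C1 and C3-N7 each drop to a single bond.

What are the neighbours of the two atoms that meet? On the left, N6 has C1 and an aryl carbon as neighbours, and on the right it has N9 as well. N9 is bonded to N7 alone on the left, and to N7 and N6 on the right.

Only the level of the energy changes: the geometries are those of B3LYP-D3(BJ)/def2-SVP; by reaction energy is meant the difference between the minima at the two ends of the path; the comparison is of electronic energies in the gas phase.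

For this step the calculation gives a reaction energy of -18.7 kcal/mol at B3LYP-D3(BJ)/def2-SVP and of -23.7 kcal/mol at ωB97M-V/def2-TZVP, a shift of -5.0 kcal/mol.

For this class (38 counted steps), shifts run from -5.4 kcal/mol to -4.7 kcal/mol in eight cases of ten, with a median of -5.1 kcal/mol; this step is among those counted and lies inside that span.

For a further step of this class, take 5.1 kcal/mol off its reaction energy at B3LYP-D3(BJ)/def2-SVP to estimate the one at ωB97M-V/def2-TZVP, usually to within 0.4 kcal/mol, that span's farthest reach from its median; that margin is on the change of level alone.

This step by the rule: -18.7 kcal/mol less 5.1 kcal/mol comes to -23.8 kcal/mol; the value computed at ωB97M-V/def2-TZVP is -23.7 kcal/mol; the difference, 0.1 kcal/mol, is inside the margin.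

How often such an estimate holds was counted on some computed cases of the class; for further cases it may hold less often.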